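How high is the barrier for `COC(=O)[C:8](C#N)=[N+:2]=[N-:4].O=C(C(F)(F)F)[CH:9]=[CH2:6]>>COC(=O)[C@@:8]1(C#N)[N:2]=[N:4][CH2:6][C@@H:9]1C(=O)C(F)(F)F`, and how far can someone get from the structures alone?

The forecaster thought of the chain C8, N2, N4 as a three-atom dipole that would add across the alkene carbons C9 and C6. That is a good place to begin, so let us take it slowly. The step drawn here, read from left to right, is a 1,3-dipolar cycloaddition of a diazo compound to an alkene. Partner A is `COC(=O)[C:8](C#N)=[N+:2]=[N-:4]`, which bears N2, N4 and C8, and partner B is `[CH2:6]=[CH:9]C(=O)C(F)(F)F`, which bears C6 and C9.

Now read the drawing with me. C8 bears the cyano group and the ester group. C9 bears the carbonyl group that carries the trifluoromethyl group, and C6 is the methylene end of the alkene. Two bonds form, C8-C9 and N4-C6, and they close a five-membered ring.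

Here is how the forecaster went on from that drawing. The forecaster reasoned that the cyano and ester groups would drain the nucleophilic character of C8. It reasoned that they would also lower the unfilled orbital of the dipole. The ketone should leave the alkene electron-poor, but the forecaster mistook C6 for the more electron-rich alkene carbon, when as the β carbon of an enone it is the more electron-poor one. The forecaster concluded that the dipole would act as the electrophile and the alkene as a weak donor. With acceptor groups on both partners, the donor-acceptor match should be poor, and the barrier should be raised by that mismatch.

The same polarization should shape the transition state. The forecaster expected N4-C6 to be the more advanced bond, with electrophilic N4 meeting the supposedly richer carbon C6. C8-C9 should lag, since it would join two substituted carbons. Both bonds should still be well beyond their final lengths, and the transition state should sit roughly midway between reactant and product.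

Now we can open the calculation, and you will need its conventions for the energies. Unless the sentence names something else, read every energy as electronic energy at ωB97X-D/def2-TZVP on geometries from B3LYP-D3(BJ)/def2-SVP in the gas phase and every barrier as measured from the complex of the two partners. With that settled, take the height of the climb. For this pair the calculation gives a barrier of 25.2 kcal/mol at ωB97X-D/def2-TZVP//B3LYP-D3(BJ)/def2-SVP in the gas phase, in electronic energy, above the complex of the two partners. The blind forecast of 16.0 kcal/mol for the barrier in electronic energy above the complex of the two partners at ωB97X-D/def2-TZVP//B3LYP-D3(BJ)/def2-SVP in the gas phase proved 9.2 kcal/mol too low. The whole step comes with a -17.9 kcal/mol reaction energy at ωB97X-D/def2-TZVP//B3LYP-D3(BJ)/def2-SVP in the gas phase, in electronic energy, between the minima at the two ends of the path.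

Next, look at the frontier orbitals. Across the pair stand a gap of 4.8 eV from the HOMO of partner A to the LUMO of partner B at B3LYP-D3(BJ)/def2-SVP and a gap of 5.0 eV from the HOMO of partner B to the LUMO of partner A at B3LYP-D3(BJ)/def2-SVP.

Now go to the saddle point, and take the new bonds one at a time. The optimised structure has C8-C9 at 2.33 Å at the transition state. The forecast of 2.45 Å for C8-C9 proved 0.12 Å too long, which counts as a hit. The other new bond comes out with N4-C6 at 1.93 Å. The forecast of 2.25 Å for N4-C6 proved 0.32 Å too long. The finished ring then has C8-C9 at 1.55 Å at the product end of the path and N4-C6 at 1.47 Å.

Lengths are one view of the saddle point, and bonding and charge give another. Charges are IAO charges and bond orders are Wiberg bond orders in the IAO basis, at B3LYP-D3(BJ)/def2-SVP. Between the two molecules, partner A has given up 0.03 e of charge at the transition state, and partner B has taken up 0.03 e of charge at the transition state. The bond order of N4-C6 at the transition state, 0.50, is larger than that of C8-C9, 0.29. Among the bonds present in the reactants, the saddle point has a bond order of 1.19 for C8-N2 at the transition state, a bond order of 1.40 for C9-C6 and a bond order of 2.23 for N2-N4.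

That leaves the question of how far the step has come at this point. Counted as progress, C8-C9 has made 31% of its change in bond order, and N4-C6 has made 50% of its change in bond order. Along the path the bonds change in one stage. The two forming bonds have made 40% of their change in bond order on average at the transition state. The blind forecast that the transition state would be central holds: the saddle point is central.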